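Look at `[N-:2]=[N+:8]=[O:5].COC(=O)[C:4](CO)=[CH2:1]>>COC(=O)[C@@:4]1(CO)[N:2]=[N:8][O:5][CH2:1]1` and begin with what sits on the reacting atoms. On the alkene, C4 carries two groups, a methyl ester group and a hydroxymethyl group, and it is double-bonded to C1. C1 is a plain methylene end with its two hydrogens. As drawn, from left to right, this step is a 1,3-dipolar cycloaddition of nitrous oxide to an alkene.

What is the other molecule? It is a chain of three atoms, and you can read its formal charges straight from the drawing. N2 is the terminal nitrogen and bears the negative charge. N8 is the central nitrogen and bears the positive charge. O5 is the terminal oxygen, double-bonded to N8.

Which end of the chain meets which end of the alkene? The labels tell you: the nitrogen end meets the carbon with the two groups, and the oxygen end meets the methylene carbon. Which bonds change, then? Two bonds form, O5-C1 and N2-C4. The carbon-carbon double bond C1-C4 drops to a single bond, and O5-N8 drops to a single bond too. And N2-N8? As drawn, it is a double bond on both sides of the arrow.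

Does anything leave? No: every atom of both molecules is still there on the right, and the ester group and the hydroxymethyl group keep their own bonds as drawn.

What is new on the right? A ring runs from C4 through N2, N8, O5 and C1 back to C4, and it carries no formal charges. C4 now bears four different partners, N2, C1 and the two groups, and it is drawn as a stereocentre with a defined configuration.

Counted from the separated molecules; in this class two molecules meet at the saddle point; all at B3LYP-D3(BJ)/def2-SVP in the gas phase, the geometries and harmonic frequencies too. Added here is the change in zero-point energy, the energy that a molecule's vibrations keep even at absolute zero. A correction of +0.9 kcal/mol leads from 23.1 kcal/mol in electronic energy to 24.0 kcal/mol with zero-point energy. Four in five of 76 counted reactions of the class show a correction from +0.5 kcal/mol to +1.1 kcal/mol, median +0.8 kcal/mol. Adding 0.8 kcal/mol to the electronic barrier of each of these reactions gave the one with zero-point energy to within 0.3 kcal/mol in at least four cases in five: the margin to keep. Here: 23.9 kcal/mol by the sum, 24.0 kcal/mol by the calculation: 0.1 kcal/mol apart, inside the margin.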